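The bonds to be made and broken stand in the reaction as drawn: `C=CC[N+:7](=[CH2:1])[O-:9].CCOC(=O)[C:8]#[CH:4]>>C=CC[N:7]1[CH2:1][CH:4]=[C:8](C(=O)OCC)[O:9]1`. As drawn, from left to right, this step is a 1,3-dipolar cycloaddition of a nitrone to an alkyne. Two bonds form, C1-C4 and O9-C8, and the drawing marks no bond as cleaved outright. The nitrone, `C=CC[N+:7](=[CH2:1])[O-:9]`, has a double bond between N7 and the methylene carbon C1, a formal positive charge on N7, a formal negative charge on O9, and an allyl group as the third substituent on N7. The alkyne, `[CH:4]#[C:8]C(=O)OCC`, has a hydrogen on C4 and an ethyl ester group on C8. In the new C1-C4 bond, the methylene end of the nitrone meets the hydrogen-bearing alkyne carbon; in the new O9-C8 bond, the nitrone oxygen meets the ester-bearing carbon. C1-N7 drops to a single bond, and C4-C8, a triple bond in the alkyne, is a double bond in the product. The product, `C=CC[N:7]1[CH2:1][CH:4]=[C:8](C(=O)OCC)[O:9]1`, is a five-membered ring of N7, C1, C4, C8 and O9, with no formal charge on N7 or O9. A barrier is counted from the separated molecules; barriers are told in electronic energy, at B3LYP-D3(BJ)/def2-SVP; every structure stays as optimised in the gas phase; a solvent model changes the energy alone. This step's barrier stands at 2.4 kcal/mol in the gas phase and at 4.4 kcal/mol in a conductor-like polarizable continuum model of acetonitrile: the change of medium shifts the barrier by +2.0 kcal/mol. Among the steps counted for the class, 473 in all, this change of medium moves the barrier by +3.8 kcal/mol in the median; +2.3 kcal/mol to +5.1 kcal/mol covers eight of ten steps; this step, itself counted, lies below that span. For a further step that belongs to this class, the estimate of the barrier in the conductor-like model of acetonitrile is the value in the gas phase plus 3.8 kcal/mol; the margin that goes with the estimate is 1.5 kcal/mol (so far does the span reach from its median); the margin is on the shift alone, not on how true the continuum model is. Taking this step as the case, 2.4 kcal/mol plus 3.8 kcal/mol is 6.2 kcal/mol; the barrier computed in the conductor-like model of acetonitrile is 4.4 kcal/mol, a distance of 1.8 kcal/mol, outside the margin; the barrier in the gas phase, left as it is, lies 2.0 kcal/mol from the value computed in the conductor-like model of acetonitrile.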